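`COC(=O)[N-:1][N+:5](C)=[CH2:7].NC(=O)[CH:8]=[CH2:3]`

Exam question: what does a carbamoyl group in place of a methyl group on C8 do to the ring-forming reaction of `C=[N+](C)[N-]C(=O)OC` with an alkene?

The molecule `COC(=O)[N-:1][N+:5](C)=[CH2:7]` carries a methoxycarbonyl group on N1, which has a negative formal charge, and a methyl group on N5, which has a positive one; N5 is double-bonded to the methylene end C7. The alkene is `NC(=O)[CH:8]=[CH2:3]` in the carbamoyl member and `C[CH:8]=[CH2:3]` in the methyl member. The group that varies is bonded directly to C8, an atom on which a new bond forms; the other alkene carbon, C3, carries hydrogens alone. Across the reaction, C7-C3 forms, N1-C8 forms, C7-N5 drops to a single bond and C3-C8 drops to a single bond. The products, `COC(=O)N1[C@@H](C(N)=O)CCN1C` and `COC(=O)N1[C@H](C)CCN1C`, each hold a five-membered ring.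

That leaves three questions. What does the change on C8 do to the barrier? Does its mark stay at C8 or reach the other reacting atoms as well? And where does the step end?

For the energies, unless something else is named, an energy here is an electronic energy at ωB97M-V/def2-TZVP on geometries from B3LYP-D3(BJ)/def2-SVP in the gas phase, and a barrier is counted from the separated molecules. Going from the methyl member to the carbamoyl member lowers the barrier in electronic energy above the separated molecules at ωB97M-V/def2-TZVP//B3LYP-D3(BJ)/def2-SVP in the gas phase by 5.9 kcal/mol, from 6.5 kcal/mol to 0.6 kcal/mol.

Now the transition states. The carbamoyl member passes through an endo transition state with its carbamoyl C=O s-cis to the C3-C8 double bond, the methyl member through an endo one. For the charges and bonds that come next, the charges are IAO charges and the bond orders are of Wiberg's kind, in the IAO basis, at B3LYP-D3(BJ)/def2-SVP. The transition state is early in both members.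

The bond to look at now is N1-C8, on the carbon that bears the varied group, and then C7-C3. How far has each come? The two members are about the same in the share of its change in bond order that C7-C3 has made, the share of its change in bond order that N1-C8 has made and the charge on C7, all at the transition state.

The charges on the alkene carbons remain. On C8 itself, the charge on C8 at the transition state of the carbamoyl member, -0.14 e, is more negative than that at the transition state of the methyl member, -0.06 e. At C3, the charge on C3 at the transition state of the carbamoyl member, -0.30 e, is more positive than that at the transition state of the methyl member, -0.34 e. N1, the atom that bonds to C8, shows -0.31 e on N1 at the transition state of the carbamoyl member against -0.33 e on N1 at the transition state of the methyl member.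

Where does the step end? The reaction energy in electronic energy between the separate, relaxed molecules of the two sides at ωB97M-V/def2-TZVP//B3LYP-D3(BJ)/def2-SVP in the gas phase for the methyl member, -52.6 kcal/mol, is higher than that for the carbamoyl member, -57.5 kcal/mol.

How far does the effect on the barrier hang on the level? The barrier in electronic energy above the separated molecules at B3LYP-D3(BJ)/def2-SVP in the gas phase for the carbamoyl member, -7.3 kcal/mol, is lower than that for the methyl member, 0.7 kcal/mol.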